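Two bonds change in `C[S:2]Cc1ccccc1F.C[CH2:8][Cl:4]>>C[S@@+:2](Cc1ccccc1F)[CH2:8]C.[Cl-:4]`: S2-C8 forms and C8-Cl4 breaks. The step drawn here, read from left to right, is a bimolecular alkylation of a sulfide by an alkyl halide to a sulfonium salt.

On the left, S2 is a neutral sulfur with two carbon neighbours: a methyl group and a methylene that carries the fluorinated benzene ring. C8 is the methylene of the ethyl group, and it is bonded to Cl4. On the right, S2 has three carbon neighbours and a formal positive charge, and Cl4 stands alone as chloride with a formal negative charge. Two neutral molecules thus end as two ions. One saddle point lies between these ends, yet its barrier can be quoted as several numbers, all correct. How high is it, once a convention is fixed?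

Barriers are counted from the separated molecules; the geometries were optimised in that medium too; unless something else is named they are given in electronic energy, in a conductor-like polarizable continuum model of acetonitrile, at ωB97M-V/def2-TZVP//B3LYP-D3(BJ)/ma-def2-SVP (with p functions on hydrogen). On that footing, the calculation arrives at a barrier in electronic energy above the separated molecules at ωB97M-V/def2-TZVP//B3LYP-D3(BJ)/ma-def2-SVP (with p functions on hydrogen) in a conductor-like polarizable continuum model of acetonitrile that comes to 22.2 kcal/mol.

From which point is the climb counted? The separated molecules are one zero. The two partners also meet in a complex, the minimum at the reactant end of the path, and this minimum is a second zero. That zero yields a barrier in electronic energy above the complex of the two partners at ωB97M-V/def2-TZVP//B3LYP-D3(BJ)/ma-def2-SVP (with p functions on hydrogen) in a conductor-like polarizable continuum model of acetonitrile that comes to 26.5 kcal/mol. How far apart do the two zeros lie? Counted from the complex of the two partners the barrier in electronic energy at B3LYP-D3(BJ)/ma-def2-SVP (with p functions on hydrogen) in a conductor-like polarizable continuum model of acetonitrile is 5.3 kcal/mol higher than counted from the separated molecules. One caution: in a basis of this size each partner borrows the other's basis functions once the two are close, which lowers the complex and the transition state by a few kcal/mol against the separated molecules (basis-set superposition).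

With the zero settled, what does the choice of method do to the number? The structures stay as they are, and only their electronic energies are evaluated anew. With the saddle point and the minima on both sides kept as optimised at B3LYP-D3(BJ)/ma-def2-SVP (with p functions on hydrogen), the barrier in electronic energy above the separated molecules in a conductor-like polarizable continuum model of acetonitrile comes to 13.5 kcal/mol at B3LYP-D3(BJ)/ma-def2-SVP (with p functions on hydrogen), 23.2 kcal/mol at M06-2X/def2-TZVP, 19.9 kcal/mol at PBE0-D3(BJ)/def2-TZVP, 22.6 kcal/mol at ωB97X-D/def2-TZVP and 22.2 kcal/mol at ωB97M-V/def2-TZVP.

What does a surrounding continuum do to the climb? Three continua were applied to the same structures, each compared with the bare molecules. The first comparison is this one: going from the gas phase to a conductor-like polarizable continuum model of dichloromethane at B3LYP-D3(BJ)/ma-def2-SVP (with p functions on hydrogen), both on the geometries optimised in a conductor-like polarizable continuum model of acetonitrile, in electronic energy, lowers the barrier, counted from the separated molecules, by 9.0 kcal/mol. The second continuum is the one used for the geometries. Going from the gas phase to a conductor-like polarizable continuum model of acetonitrile at B3LYP-D3(BJ)/ma-def2-SVP (with p functions on hydrogen), both on the geometries optimised in a conductor-like polarizable continuum model of acetonitrile, in electronic energy, lowers the barrier, counted from the separated molecules, by 10.3 kcal/mol. The third continuum closes the series. Going from the gas phase to a conductor-like polarizable continuum model of water at B3LYP-D3(BJ)/ma-def2-SVP (with p functions on hydrogen), both on the geometries optimised in a conductor-like polarizable continuum model of acetonitrile, in electronic energy, lowers the barrier, counted from the separated molecules, by 10.5 kcal/mol.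

Where does the step lead, once S2-C8 has formed and C8-Cl4 has broken? Two figures remain for the balance between the ends of the path.

The path has a reaction energy of -5.7 kcal/mol in electronic energy between the minima at the two ends of the path at B3LYP-D3(BJ)/ma-def2-SVP (with p functions on hydrogen) in a conductor-like polarizable continuum model of acetonitrile.

The path also has a reaction energy of -2.8 kcal/mol in electronic energy between the minima at the two ends of the path at ωB97M-V/def2-TZVP//B3LYP-D3(BJ)/ma-def2-SVP (with p functions on hydrogen) in a conductor-like polarizable continuum model of acetonitrile.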